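What sits on the atoms that have to react? The dipole is drawn as `C[CH:1]=[N+:2]=[N-:6]`. Its carbon end, C1, bears a methyl group and one hydrogen. The central nitrogen, N2, carries the formal positive charge. The terminal nitrogen, N6, carries the formal negative charge and bears no group at all. The alkyne is drawn as `Fc1cc(F)cc(C[C:8]#[CH:7])c1`. Its two triply bonded carbons differ in what they bear: C7 has a hydrogen, while C8 has a methylene group. That methylene links C8 to a benzene ring with two fluorines, both meta to the methylene. The methylene stands between the ring and C8, so the ring is bonded to none of the reacting atoms.

Which ends can join? The dipole must bond through C1 and N6 and the alkyne through C7 and C8, and that leaves two pairings. One pairs the substituted alkyne carbon with the carbon of the dipole: `C[CH:1]=[N+:2]=[N-:6].Fc1cc(F)cc(C[C:8]#[CH:7])c1>>C[C@@H:1]1[N:2]=[N:6][CH:7]=[C:8]1Cc1cc(F)cc(F)c1`. There C1-C8 forms and N6-C7 forms, and this is the substituted carbon at carbon path. The other pairs the same alkyne carbon with the terminal nitrogen: `C[CH:1]=[N+:2]=[N-:6].Fc1cc(F)cc(C[C:8]#[CH:7])c1>>C[C@@H:1]1[N:2]=[N:6][C:8](Cc2cc(F)cc(F)c2)=[CH:7]1`. There C1-C7 forms and N6-C8 forms, and this is the substituted carbon at nitrogen path. Each product has a five-membered ring of C1, N2, N6, C7 and C8. In the product of the carbon path, the methyl-bearing C1 is bonded to the methylene-bearing C8. In the product of the nitrogen path, C1 is bonded to C7, and C8 is bonded to N6.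

What should the structures alone lead one to expect? The forecaster reasoned that the dipole's filled orbital would be concentrated on C1. It expected the alkyne's empty orbital to have its larger lobe on C7. The forecaster argued that this pairing of orbitals should favour C1-C7 and N6-C8. The forecaster thought that bonding C1 to C8 would force the methyl group and the methylene arm into proximity. The forecaster expected that the substituted carbon at nitrogen path would have the lower barrier.

The level here is ωB97M-V/def2-TZVP//B3LYP-D3(BJ)/def2-SVP in the gas phase and the kind of energy electronic energy, save where another is named; a barrier is measured from the separated molecules. On the two barriers: the blind forecast that the substituted carbon at nitrogen path would have the lower barrier does not hold: the barrier in electronic energy above the separated molecules at ωB97M-V/def2-TZVP//B3LYP-D3(BJ)/def2-SVP in the gas phase on the substituted carbon at nitrogen path, 13.7 kcal/mol, and that on the substituted carbon at carbon path, 13.9 kcal/mol, are about the same.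

How far apart do the two barriers stand? The barrier in electronic energy above the separated molecules at ωB97M-V/def2-TZVP//B3LYP-D3(BJ)/def2-SVP in the gas phase of the substituted carbon at carbon path and that of the substituted carbon at nitrogen path lie 0.2 kcal/mol apart, which counts as about the same. The substituted carbon at nitrogen path and the substituted carbon at carbon path lie too close to name a winner.

What do the saddle points themselves look like? At each one the reacting atoms form a ring of five atoms, and the next thing to know is the length of the two forming bonds. The calculation places C1-C8 at 2.27 Å and N6-C7 at 2.31 Å at the transition state of the substituted carbon at carbon path. For the other pairing the optimised structure has C1-C7 at 2.23 Å and N6-C8 at 2.39 Å at the transition state of the substituted carbon at nitrogen path.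

Lengths are one measure of a forming bond, and a second measure needs defining. By bond order is meant the Wiberg bond order in the IAO basis, at B3LYP-D3(BJ)/def2-SVP. How far have the forming bonds come on that measure? The mean share of their change in bond order that the two forming bonds have made at the transition state of the substituted carbon at nitrogen path, 25%, and that at the transition state of the substituted carbon at carbon path, 27%, are about the same. And where on each path does the saddle point stand? The transition state is early in both paths.

Do the two forming bonds of one path keep the same pace? The quantity to ask for is the synchronicity. The synchronicity at the transition state of the substituted carbon at nitrogen path, 0.82, is smaller than that at the transition state of the substituted carbon at carbon path, 0.89.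

What do the barriers look like at the level used for the geometries? The barrier in electronic energy above the separated molecules at B3LYP-D3(BJ)/def2-SVP in the gas phase on the substituted carbon at nitrogen path, 10.6 kcal/mol, and that on the substituted carbon at carbon path, 10.6 kcal/mol, are about the same. And what of the energy between the two sides of each reaction? The reaction energy in electronic energy between the separate, relaxed molecules of the two sides at ωB97M-V/def2-TZVP//B3LYP-D3(BJ)/def2-SVP in the gas phase on the substituted carbon at nitrogen path, -59.8 kcal/mol, and that on the substituted carbon at carbon path, -59.1 kcal/mol, are about the same.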